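How high is the barrier of this step, and what does "the barrier" really mean when several numbers can be quoted for it?

Start with the drawing: `C[C:9]1=[CH:2][C@H:7](c2ccccc2)[S:8](=O)(=O)[CH2:6]1>>C[C:9](/[CH:2]=[CH:7]\c1ccccc1)=[CH2:6].O=[S:8]=O`. The reactant is a five-membered ring. Sulfur S8 bears two oxygen atoms and is bonded to C7 and C6. A phenyl group sits on C7, a methyl group sits on C9, and C6 is a methylene group. C9 and C2 share the ring double bond. Two bonds break, C7-S8 and C6-S8, and S8 leaves with both its oxygen atoms. C7-C2 rises to a double bond, C9-C6 rises to a double bond, and C2-C9 drops to a single bond. In the diene the phenyl group stands cis across C2-C7.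

As drawn, from left to right, this step is a cheletropic loss of sulfur dioxide from a 3-sulfolene to a diene.

What would one expect from these structures? The forecaster expected the phenyl group to make C7-S8 the weaker of the two carbon-sulfur bonds. It reasoned that growing radical or allylic character at C7 would spread into the phenyl ring. The barrier should then fall below that of an unsubstituted ring. The forecaster judged that the two lost sigma bonds would roughly balance the new carbon-carbon pi bond and the pi system of free sulfur dioxide, with the balance still uphill in electronic energy. It reasoned that conjugation of the new diene with the phenyl ring would pull the reaction energy down. It thought the cis arrangement would push that energy back up.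

The level is ωB97M-V/def2-TZVP//B3LYP-D3(BJ)/def2-SVP in the gas phase and the energies are given in electronic energy, unless something else is named; a barrier is counted from the reactant at its lowest located minimum. The calculation finds a barrier of 35.5 kcal/mol in electronic energy above the reactant at its lowest located minimum at ωB97M-V/def2-TZVP//B3LYP-D3(BJ)/def2-SVP in the gas phase. The blind forecast of 31.0 kcal/mol for the barrier in electronic energy above the reactant at its lowest located minimum at ωB97M-V/def2-TZVP//B3LYP-D3(BJ)/def2-SVP in the gas phase came out 4.5 kcal/mol too low.

What else can be quoted for the same saddle point? Go from one kind of energy to the next. Zero-point energy is the vibrational energy that a molecule keeps even at absolute zero, and the bare electronic energy leaves it out. Once it is included, the climb comes to a barrier of 33.5 kcal/mol in electronic energy with zero-point energy above the reactant at its lowest located minimum at ωB97M-V/def2-TZVP//B3LYP-D3(BJ)/def2-SVP in the gas phase. The next kind is enthalpy, with a barrier of 33.8 kcal/mol in enthalpy above the reactant at its lowest located minimum at ωB97M-V/def2-TZVP//B3LYP-D3(BJ)/def2-SVP in the gas phase. Free energy comes next, at a barrier of 33.3 kcal/mol in free energy (harmonic, 1 atm) above the reactant at its lowest located minimum at ωB97M-V/def2-TZVP//B3LYP-D3(BJ)/def2-SVP in the gas phase. Switch the standard state and the entry is a barrier of 33.3 kcal/mol in free energy (harmonic, 1 M) above the reactant at its lowest located minimum at ωB97M-V/def2-TZVP//B3LYP-D3(BJ)/def2-SVP in the gas phase. The treatment of the low modes gives a barrier of 33.1 kcal/mol in free energy (low modes after Grimme, 1 atm) above the reactant at its lowest located minimum at ωB97M-V/def2-TZVP//B3LYP-D3(BJ)/def2-SVP in the gas phase, and its standard-state partner is a barrier of 33.1 kcal/mol in free energy (low modes after Grimme, 1 M) above the reactant at its lowest located minimum at ωB97M-V/def2-TZVP//B3LYP-D3(BJ)/def2-SVP in the gas phase.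

Where does the count start? All of these begin at the reactant at its lowest located minimum. The minimum at the reactant end of the path is a starting point of its own. Counted from there, the saddle point shows a barrier of 34.9 kcal/mol in electronic energy above the minimum at the reactant end of the path at ωB97M-V/def2-TZVP//B3LYP-D3(BJ)/def2-SVP in the gas phase.

Where does the step lead? The two path ends differ by a reaction energy of 2.7 kcal/mol in electronic energy between the minima at the two ends of the path at B3LYP-D3(BJ)/def2-SVP in the gas phase. Next comes a reaction energy of 14.9 kcal/mol in electronic energy between the minima at the two ends of the path at ωB97M-V/def2-TZVP//B3LYP-D3(BJ)/def2-SVP in the gas phase. The step also has a reaction energy of 20.7 kcal/mol in electronic energy between the separate, relaxed molecules of the two sides at ωB97M-V/def2-TZVP//B3LYP-D3(BJ)/def2-SVP in the gas phase. The blind forecast of 9.0 kcal/mol for the reaction energy in electronic energy between the separate, relaxed molecules of the two sides at ωB97M-V/def2-TZVP//B3LYP-D3(BJ)/def2-SVP in the gas phase came out 11.7 kcal/mol too low.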